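`Br[C:7]([CH:2]=[CH2:5])=[CH2:6].CC(C)CC[CH:1]=[O:9]`

Two bonds to make in this step, C6-C1 and C5-O9: `Br[C:7]([CH:2]=[CH2:5])=[CH2:6].CC(C)CC[CH:1]=[O:9]>>CC(C)CC[C@H:1]1[CH2:6][C:7](Br)=[CH:2][CH2:5][O:9]1`. Nothing on the drawing breaks outright. C1-O9 drops to a single bond, C2-C5 and C6-C7 each drop to a single bond, and C7-C2 rises to a double bond. The step drawn here, read from left to right, is a hetero-Diels-Alder reaction of a diene with a heterodienophile.

C5 and C6 are the two ends of the four-carbon chain of `[CH2:5]=[CH:2][C:7](=[CH2:6])Br`, with the bromine on C7. C1 and O9 are the carbonyl pair of `CC(C)CC[CH:1]=[O:9]`. The ring of `CC(C)CC[C@H:1]1[CH2:6][C:7](Br)=[CH:2][CH2:5][O:9]1` has six members, running C1, C6, C7, C2, C5, O9, and the branched alkyl chain stays on C1. At the saddle point the reacting atoms form a ring of six atoms, and the shape is exo. That saddle point and the minima on both sides were optimised at B3LYP-D3(BJ)/def2-SVP in the gas phase; every other level here is a single point on those geometries.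

Open questions for these notes: how high is the barrier at each level, what does each level give for the reaction energy, and how far does each barrier sit from the value at the geometry's own level?

Convention: unless something else is named, an energy here is an electronic energy at B3LYP-D3(BJ)/def2-SVP in the gas phase and a barrier is counted from the separated molecules. For this saddle point the calculation has a barrier of 21.8 kcal/mol at B3LYP-D3(BJ)/def2-SVP in the gas phase, in electronic energy, above the separated molecules. My order of levels from here on: the basis set changes within the geometry's own functional, then the other two functionals. Changing the basis set, the step arrives at a barrier of 24.6 kcal/mol at B3LYP-D3(BJ)/def2-TZVP//B3LYP-D3(BJ)/def2-SVP in the gas phase, in electronic energy, above the separated molecules. The other basis set in these notes brings a barrier of 27.4 kcal/mol at B3LYP/6-31G(d)//B3LYP-D3(BJ)/def2-SVP in the gas phase, in electronic energy, above the separated molecules. Turning to the other functionals, the saddle point carries a barrier of 20.2 kcal/mol at PBE0-D3(BJ)/def2-SVP//B3LYP-D3(BJ)/def2-SVP in the gas phase, in electronic energy, above the separated molecules. The remaining level assigns it a barrier of 27.7 kcal/mol at ωB97X-D/def2-TZVP//B3LYP-D3(BJ)/def2-SVP in the gas phase, in electronic energy, above the separated molecules.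

Now the two ends of the path, with the ring of `CC(C)CC[C@H]1CC(Br)=CCO1` set against the two starting molecules. For the ring closure the calculation reports a reaction energy of -28.0 kcal/mol at B3LYP-D3(BJ)/def2-SVP in the gas phase, in electronic energy, between the separate, relaxed molecules of the two sides. The basis set change brings a reaction energy of -21.5 kcal/mol at B3LYP-D3(BJ)/def2-TZVP//B3LYP-D3(BJ)/def2-SVP in the gas phase, in electronic energy, between the separate, relaxed molecules of the two sides. Next stands a reaction energy of -22.8 kcal/mol at B3LYP/6-31G(d)//B3LYP-D3(BJ)/def2-SVP in the gas phase, in electronic energy, between the separate, relaxed molecules of the two sides. The other functionals give a reaction energy of -36.6 kcal/mol at PBE0-D3(BJ)/def2-SVP//B3LYP-D3(BJ)/def2-SVP in the gas phase, in electronic energy, between the separate, relaxed molecules of the two sides, and then a reaction energy of -27.9 kcal/mol at ωB97X-D/def2-TZVP//B3LYP-D3(BJ)/def2-SVP in the gas phase, in electronic energy, between the separate, relaxed molecules of the two sides.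

Back to the saddle point and the third question, in the same order of levels. Starting with the basis set change, going from B3LYP-D3(BJ)/def2-SVP to B3LYP-D3(BJ)/def2-TZVP//B3LYP-D3(BJ)/def2-SVP, in electronic energy in the gas phase, raises the barrier, counted from the separated molecules, by 2.8 kcal/mol. For the other basis set, going from B3LYP-D3(BJ)/def2-SVP to B3LYP/6-31G(d)//B3LYP-D3(BJ)/def2-SVP, in electronic energy in the gas phase, raises the barrier, counted from the separated molecules, by 5.6 kcal/mol (this shift includes the effect of dropping the dispersion correction). On to the other functionals, where going from B3LYP-D3(BJ)/def2-SVP to PBE0-D3(BJ)/def2-SVP//B3LYP-D3(BJ)/def2-SVP, in electronic energy in the gas phase, lowers the barrier, counted from the separated molecules, by 1.6 kcal/mol. And for the remaining level, going from B3LYP-D3(BJ)/def2-SVP to ωB97X-D/def2-TZVP//B3LYP-D3(BJ)/def2-SVP, in electronic energy in the gas phase, raises the barrier, counted from the separated molecules, by 5.9 kcal/mol.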